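The forecaster reasoned at once that an aldehyde group would draw density out of the double bond beside it. The drawing in front of it was this: `CC(C)(C)[N:7]=[N+:5]=[N-:9].C/[CH:3]=[CH:4]\C=O>>CC(C)(C)[N:7]1[N:5]=[N:9][C@@H:4](C=O)[C@H:3]1C`. As drawn, from left to right, this step is a 1,3-dipolar cycloaddition of an azide to an alkene. Partner A is `CC(C)(C)[N:7]=[N+:5]=[N-:9]`, which bears N5, N7 and N9, and partner B is `C/[CH:3]=[CH:4]\C=O`, which bears C3 and C4.

What can be read off the drawing without any calculation? N7 carries the tert-butyl group and is bonded to N5, and N5 is bonded to N9. C3 carries the methyl group and C4 carries the aldehyde group, with the two groups cis across the double bond. Two bonds form, N7-C3 and N9-C4, so a ring of five atoms closes. In that ring, C3-C4 drops to a single bond, and so does N7-N5. The drawing stops there. Three things remain to be known: how high the barrier is, how long the two new bonds are at the transition state, and where on the path that transition state stands.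

The forecaster reasoned that the pull of the aldehyde would fall on C3, the carbon remote from the carbonyl. It mistook N9 for the most nucleophilic nitrogen, which in an azide is the substituted one, N7, and reasoned that C3 would then call for N9. The path in question joins N9 to C4. Following its mistaken ranking of the nitrogens, the forecaster judged that pairing a mismatch that should push the barrier upward. The tert-butyl group on N7 and the methyl group on C3 were expected to press against each other and to add to the barrier. The cis placing of methyl and aldehyde was expected to add further to it.

The same reasoning reached the lengths. The forecaster expected N9-C4 to be the shorter of the two new bonds, with the less encumbered nitrogen at its end. It expected N7-C3 to be the longer one, held back by the groups on N7 and C3. The forecaster concluded that the transition state would be central, because both new bonds would still be stretched while the pi system would already be engaged.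

A sceptic starts with the shape of the path, since every later number depends on it. Is there an intermediate to reckon with? The path runs in one stage. That leaves one structure to examine, and the bond between N7 and C3 comes up for inspection. The optimised transition state has N7-C3 at 2.03 Å at the transition state. The forecast of 2.35 Å for N7-C3 proved 0.32 Å too long. The second new bond needs the same check, in the same structure, which has N9-C4 at 2.20 Å. The forecast of 2.15 Å for N9-C4 proved 0.05 Å too short, which counts as a hit. But the guess that N9-C4 would be the shorter of the two new bonds does not hold. A length means little without a yardstick, and the ring supplies one, with N7-C3 at 1.48 Å at the product end of the path and N9-C4 at 1.48 Å.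

Lengths alone leave open how much bonding has arrived. Charges are IAO charges and bond orders are Wiberg bond orders in the IAO basis, at B3LYP-D3(BJ)/def2-SVP. The transition state carries a bond order of 0.42 for N7-C3 at the transition state and a bond order of 0.33 for N9-C4. The bonds inside the partners have to be read as well, and here stand a bond order of 1.41 for N7-N5, a bond order of 1.40 for C3-C4 and a bond order of 2.10 for N5-N9. How far along the way are the new bonds? N7-C3 has covered 43% of the way to its product bond order, and N9-C4 has covered 34% of the way to its product bond order. On average the two forming bonds stand at 38% of their change in bond order, and the calculation adds a synchronicity of 0.87 at the transition state. The blind forecast that the transition state would be central does not hold: this is an early transition state.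

Has charge passed between the partners by this point? Partner A has given up 0.03 e of charge at the transition state, and partner B has taken up 0.03 e of charge at the transition state. Which pairing of frontier orbitals lies closer? The gap from the HOMO of partner A to the LUMO of partner B at B3LYP-D3(BJ)/def2-SVP, 5.0 eV, is smaller than the gap from the HOMO of partner B to the LUMO of partner A at B3LYP-D3(BJ)/def2-SVP, 6.2 eV.

Energies come last, and their terms have to be fixed beforehand. The setting, unless another is named: enthalpy, ωB97M-V/def2-TZVP//B3LYP-D3(BJ)/def2-SVP, the gas phase, with a barrier measured from the separated molecules. What separates the two ends of the step? The calculation places a -22.8 kcal/mol reaction energy at ωB97M-V/def2-TZVP//B3LYP-D3(BJ)/def2-SVP in the gas phase, in enthalpy, between the separate, relaxed molecules of the two sides between them. What does it cost to bring each partner into shape for the transition state? The electronic distortion energy of partner B at B3LYP-D3(BJ)/def2-SVP in the gas phase, 9.1 kcal/mol, is smaller than that of partner A, 21.3 kcal/mol. The 21.3 kcal/mol of electronic energy to distort partner A, the 9.1 kcal/mol of electronic energy to distort partner B and the electronic interaction energy of -18.1 kcal/mol between them add up to the barrier of 12.3 kcal/mol in electronic energy above the separated molecules at B3LYP-D3(BJ)/def2-SVP in the gas phase. One question is left, the climb in enthalpy. The computed answer is a 17.7 kcal/mol barrier at ωB97M-V/def2-TZVP//B3LYP-D3(BJ)/def2-SVP in the gas phase, in enthalpy, above the separated molecules. The blind forecast of 24.0 kcal/mol for the barrier in enthalpy above the separated molecules at ωB97M-V/def2-TZVP//B3LYP-D3(BJ)/def2-SVP in the gas phase proved 6.3 kcal/mol too high.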